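`CCC[C:3]1=[CH:4][CH2:5][O:1][S@@:2](=O)[CH2:9]1`

The bonds to break are C9-S2 and C5-O1, and their labels stand in `CCC[C:3]1=[CH:4][CH2:5][O:1][S@@:2](=O)[CH2:9]1>>CCC[C:3]([CH:4]=[CH2:5])=[CH2:9].O=[S:2]=[O:1]`. As drawn, from left to right, this step is a retro-hetero-Diels-Alder loss of sulfur dioxide from a sultine to a diene. The sultine on the left is a six-membered ring, read round as C3, C4, C5, O1, S2, C9, with a double bond between C3 and C4. C3 carries a straight propyl chain and C4 one hydrogen. C5 and C9 are both methylene carbons, C5 tied to the ring oxygen O1 and C9 tied to sulfur. S2 carries a second oxygen outside the ring, double-bonded, and it is a stereocentre as drawn. On the right stand two separate molecules. One is the open-chain diene `[CH2:5]=[CH:4][C:3](=[CH2:9])CCC`, with methylene ends at C5 and C9. The other is sulfur dioxide, `O=[S:2]=[O:1]`, which holds S2, O1 and the outer oxygen, with no stereocentre left at sulfur. No pair of atoms ends up bonded that was unbonded in the ring. What is new lies in the links already there: C9-C3 rises to a double bond, and C4-C5 rises to a double bond. C3-C4 drops to a single bond. O1-S2 rises to a double bond. The comparison is of electronic energies in the gas phase; each reaction energy is taken between the separate, relaxed molecules of the two sides; the geometries come from B3LYP-D3(BJ)/def2-SVP and stay the same at both levels. From B3LYP/def2-SVP to B3LYP-D3(BJ)/def2-SVP this step's reaction energy goes from 10.4 kcal/mol to 16.1 kcal/mol; that is a shift of +5.7 kcal/mol. Over 326 counted steps of this class, the median shift is +7.7 kcal/mol, with eight of ten between +6.0 kcal/mol and +8.9 kcal/mol; among those counted, this step lies under that span. With a further step of this class in hand, add 7.7 kcal/mol to the value at B3LYP/def2-SVP, and the result estimates that step's reaction energy at B3LYP-D3(BJ)/def2-SVP, give or take 1.7 kcal/mol, as far as that span reaches from the median; such a margin covers the move from one level to the other and says nothing of the error left at the second. For this step the rule yields 10.4 kcal/mol plus 7.7 kcal/mol, that is 18.1 kcal/mol; the value computed at B3LYP-D3(BJ)/def2-SVP is 16.1 kcal/mol; the difference, 2.0 kcal/mol, is outside the margin. A basis as small as def2-SVP describes oxidised sulfur poorly. B3LYP-D3(BJ)/def2-SVP puts this step's reaction energy too high: on the same geometries ωB97M-V/def2-TZVP gives +10.0 kcal/mol.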